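`N#C[C:7]#[N+:8][O-:2].O=C[C:1](Cl)=[CH2:3]`

On seeing the two structures, the forecaster thought of a ring closure in one go, with the two new bonds expected to come along unevenly. The forecaster reasoned that C3 is an open methylene end, and that C1 bears both the chlorine and the aldehyde group. It reasoned that the carbon end of the three-atom unit should reach for that open end before anything else happens. The oxygen was expected to approach the substituted carbon with a delay, so the carbon-oxygen contact should still be the longer of the two at the top of the climb. On the climb itself, the forecaster argued that the cyano group should make the three-atom unit easy to bend into the shape needed. It also thought that the alkene should be a willing partner, and that the two molecules would be an imperfect electronic pairing. The forecaster judged that the cheap bending should count for more than the imperfect pairing. With both contacts expected to be long and the ring expected to be open still, the forecaster pictured a saddle point that would look like the starting materials.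

Now to the structures and what the calculation makes of them. To fix the names, partner A is `N#C[C:7]#[N+:8][O-:2]`, which bears O2, C7 and N8, and partner B is `[CH2:3]=[C:1](Cl)C=O`, which bears C1 and C3. As drawn, C7-C3 forms and O2-C1 forms, and this closes a ring of five atoms in the product `N#C[C:7]1=[N:8][O:2][C@:1](Cl)(C=O)[CH2:3]1`. The drawn triple bond C7-N8 ends as a double bond in that ring, and C3-C1 drops to a single bond. The reacting atoms form a ring of five atoms at the saddle point, and there the aldehyde carbonyl group is s-cis to the reacting C3-C1 double bond.

The geometry comes before any energy. The optimised saddle point has C7-C3 measuring 2.15 Å at the transition state. The forecast of 2.15 Å for C7-C3 was exactly right, which counts as a hit. The oxygen contact is the other distance to look at, and here the structure shows O2-C1 measuring 2.53 Å. For this second distance, the forecast of 2.45 Å for O2-C1 was 0.08 Å too short, which counts as a hit. For reference, the finished ring has C7-C3 measuring 1.51 Å at the product end of the path and O2-C1 measuring 1.42 Å.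

How tall is the climb? A convention is needed for that: unless something else is named, an energy here is an electronic energy at ωB97X-D/def2-TZVP on geometries from B3LYP-D3(BJ)/def2-SVP in the gas phase, and a barrier is counted from the separated molecules. The answer depends on the method used for the energy: with the saddle point and the minima on both sides kept as optimised at B3LYP-D3(BJ)/def2-SVP, the barrier in electronic energy above the separated molecules in the gas phase comes to 7.5 kcal/mol at B3LYP-D3(BJ)/def2-SVP, 10.9 kcal/mol at M06-2X/6-31G(d), 7.7 kcal/mol at PBE0-D3(BJ)/def2-SVP, 9.0 kcal/mol at PBE0-D3(BJ)/def2-TZVP and 13.6 kcal/mol at ωB97X-D/def2-TZVP. On the height, the blind forecast of 11.0 kcal/mol for the barrier in electronic energy above the separated molecules at ωB97X-D/def2-TZVP//B3LYP-D3(BJ)/def2-SVP in the gas phase was 2.6 kcal/mol too low. The other side of the hill is described by a -44.5 kcal/mol reaction energy in electronic energy between the separate, relaxed molecules of the two sides at ωB97X-D/def2-TZVP//B3LYP-D3(BJ)/def2-SVP in the gas phase.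

What remains is how far the bonding has come when the top is reached. A word on the bookkeeping: bond orders are Wiberg bond orders in the IAO basis and charges are IAO charges, at B3LYP-D3(BJ)/def2-SVP. By that count, C7-C3 has made 32% of its change in bond order at the transition state, and O2-C1 has made 15% of its change in bond order. Across the pair, the two forming bonds have made 23% of their change in bond order on average. As to where the saddle point lies along the way, the blind forecast that the transition state would be early holds: this is an early transition state.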